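A pyrrolidine ring, a pyridine ring and two benzene rings make up `c1cc(ccc1/C=C/C(Nc1ccccc1N)=O)[C@@H]1[C@H:7](CN(C)C1)[C:2](=[O:4])[NH:3][c:1]1cncc[cH:6]1`. The pyrrolidine nitrogen carries a methyl group. One ring carbon of the pyrrolidine holds a benzene ring, whose opposite position bears an alkene chain; that chain ends in an amide whose nitrogen sits on the other benzene ring, with an amino group on the neighbouring carbon. The next pyrrolidine carbon, C7, holds the amide you will follow, and N3 of that amide sits on C1 of the pyridine ring. What happens here is a rotation around the bond from carbon to nitrogen in an N-aryl amide. Look at the axis, C2-N3: C2 carries O4 and C7, while N3 carries H3 and C1. Both energies and geometries come from a neural network potential named OrbMol v2. What does the drawing leave open? First, which neighbour of N3 faces O4? The side of O4 is held by C1 at the start and by H3 at the end. What else moves with the axis? C7-C2 turns as well on the way, and a turn about N3-C1 comes with the motion. How far do the two neighbours travel? At the start the dihedral angle O4-C2-N3-H3 is about 180°, at the transition state 70°, at the end about 5°. At the transition state the dihedral angle O4-C2-N3-C1 comes to -59°; it is about 5° at the start and about 180° at the end. How do they stand halfway? At the saddle point C1 and H3 straddle the carbonyl plane and lean toward O4. And that second turn? At the saddle point the tilt about N3-C1, counted from flat, comes to about 35°; it is about 10° at the start and about 65° at the end. What happens to the axis itself? C2-N3 moves from 1.37 Å at the start to 1.45 Å at the transition state and to 1.37 Å at the end. And the geometry at N3? The total of the bond angles around N3 is 360° at the start, about 340° at the saddle and 360° at the end. OrbMol v2 aims to copy ωB97M-V/def2-TZVPD. What about the bond on the far side of C2? C2-C7 runs from 1.52 Å through 1.50 Å at the transition state to 1.51 Å. Counting starts at the first minimum, with gas-phase electronic energy. Your path crosses a saddle point 16.1 kcal/mol above the start. The path began from a single starting conformer. Where do you land? The end lies at 0.3 kcal/mol against the start, which counts as level. Just one of the two paths over the top was computed.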